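`C[C:3]#[N:8].O[C:2](O)=[O:4]`

Two bonds have to be made in this step, N8-C2 and C3-O4, and no bond of either reactant is lost outright. The partners are `C[C:3]#[N:8]` and `O[C:2](O)=[O:4]`, and the product is `C[C:3]1=[N:8][C:2](O)(O)[O:4]1`. In the nitrile, C3 carries a methyl group and is joined to N8 by a triple bond. In the second molecule, C2 bears two hydroxyl groups and is joined to O4 by a double bond. As the new links are made, C3-N8 drops to a double bond and C2-O4 drops to a single bond. C2 then holds four single bonds, two of them still to the hydroxyl groups. The reacting atoms C2, O4, C3 and N8 form a ring of four atoms at the saddle point.

All structures in this case, the saddle point and the minima on both sides of it, were optimised at B3LYP-D3(BJ)/def2-SVP, and every other level enters as a single point on those structures. As to convention, energies are given in electronic energy at B3LYP-D3(BJ)/def2-SVP in the gas phase, unless something else is named, and a barrier is counted from the separated molecules. How high is the climb to this saddle point? For the geometry's own level the calculation gives a barrier of 55.9 kcal/mol in electronic energy above the separated molecules at B3LYP-D3(BJ)/def2-SVP in the gas phase.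

What does the number become when the level is changed and the structures are kept? How much does it move, and in which direction? The levels are taken here in the order of their names, beginning with the one that keeps the basis set of the optimisation. There the calculation gives a barrier of 59.4 kcal/mol in electronic energy above the separated molecules at B3LYP/def2-SVP//B3LYP-D3(BJ)/def2-SVP in the gas phase. Against the starting value, in electronic energy in the gas phase, the change from B3LYP-D3(BJ)/def2-SVP to B3LYP/def2-SVP//B3LYP-D3(BJ)/def2-SVP raises the barrier, counted from the separated molecules, by 3.5 kcal/mol. Next comes a barrier of 58.9 kcal/mol in electronic energy above the separated molecules at M06-2X/def2-TZVP//B3LYP-D3(BJ)/def2-SVP in the gas phase. For this second change of level, in electronic energy in the gas phase, the change from B3LYP-D3(BJ)/def2-SVP to M06-2X/def2-TZVP//B3LYP-D3(BJ)/def2-SVP raises the barrier, counted from the separated molecules, by 3.0 kcal/mol. The remaining single point yields a barrier of 57.1 kcal/mol in electronic energy above the separated molecules at ωB97M-V/def2-TZVP//B3LYP-D3(BJ)/def2-SVP in the gas phase. For this final comparison, in electronic energy in the gas phase, the change from B3LYP-D3(BJ)/def2-SVP to ωB97M-V/def2-TZVP//B3LYP-D3(BJ)/def2-SVP raises the barrier, counted from the separated molecules, by 1.2 kcal/mol.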